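What has to happen to the bonds in `C[Si](C)(C)[C:4](=[O:10])[CH:6]=[C:3]=[O:5].C[C:7](C(F)(F)F)=[O:1]>>C[Si](C)(C)[C:4]1=[CH:6][C:3](=[O:5])[O:1][C@@:7](C)(C(F)(F)F)[O:10]1`, and how high is the barrier of this step?

Two bonds have to be made, O10-C7 and C3-O1, and each joins one molecule to the other. The step drawn here, read from left to right, is a [4+2] cycloaddition of an alpha-oxoketene with a carbonyl compound to a 1,3-dioxin-4-one.

Take the left-hand molecule, `C[Si](C)(C)[C:4](=[O:10])[CH:6]=[C:3]=[O:5]`, atom by atom. C4 is a carbonyl carbon: it carries O10 by a double bond, a trimethylsilyl group, and C6. C6 bears one hydrogen and is double-bonded to C3, and C3 is double-bonded in turn to O5, which makes up the ketene end. The chain that reacts runs O10, C4, C6, C3, with an oxygen at one end and the ketene carbon at the other. The other molecule, `C[C:7](=[O:1])C(F)(F)F`, is a ketone: its carbonyl carbon C7 carries O1 by a double bond, a methyl group and a trifluoromethyl group. O10 bonds to C7 and C3 bonds to O1, so the two atoms of the ketone's carbonyl group bridge the ends of the chain. The bonds in between rearrange: O10-C4 drops to a single bond, C4-C6 rises to a double bond, C6-C3 drops to a single bond, and C7-O1 drops to a single bond. What is new in the product is a six-membered ring of O1, C3, C6, C4, O10 and C7. In it C7 is a stereocentre carrying two ring oxygens, the methyl group and the trifluoromethyl group; C4 keeps the trimethylsilyl group and has its ring double bond to C6; C3 holds O5 as a carbonyl group outside the ring.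

Electronic energies in the gas phase, barriers from the complex of the two partners; both levels on geometries from B3LYP-D3(BJ)/def2-SVP. Counted from the separated molecules this step's barrier at M06-2X/def2-TZVP is 1.5 kcal/mol: the two first bind to a complex 6.5 kcal/mol below them, and it is from that complex that the climb to the saddle point starts; so the barriers here count from it. At M06-2X/def2-TZVP this step's barrier is 8.0 kcal/mol, at ωB97M-V/def2-TZVP 6.6 kcal/mol: a move by -1.4 kcal/mol. In its class, 248 steps computed alike, the same change comes to -1.1 kcal/mol in the median and to between -1.5 kcal/mol and -0.7 kcal/mol in eight of ten: this step lies inside that span. For a next step of this class computed alike: add the class's median to the barrier at M06-2X/def2-TZVP and allow for 0.4 kcal/mol: in eight of ten or more of these steps the sum lay that near the barrier at ωB97M-V/def2-TZVP. For this step the sum is 6.9 kcal/mol and the barrier at ωB97M-V/def2-TZVP 6.6 kcal/mol: 0.3 kcal/mol apart, within the allowance; with nothing added the two barriers lie 1.4 kcal/mol apart; this step is one of the 248 steps counted.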